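The forecaster could see the structures, the bonds that change, the level, the medium and what was asked. What it could not see was any number from the calculation.

The reaction as drawn is `C[S-:8].COc1ccc([S:3][S:5]C)cc1>>C[S:8][S:5]C.COc1ccc([S-:3])cc1`. As drawn, from left to right, this step is a thiol-disulfide exchange, in which a thiolate attacks one sulfur of a disulfide and the other sulfur leaves as a thiolate. This calculation treats one thiolate anion and one disulfide in a continuum model of the solvent, with no explicit solvent molecule and with no thiol or added base. In the drawing, S8 carries a methyl group and the formal negative charge. S5 carries a second methyl group and is joined to S3, and S3 sits on a benzene ring with a methoxy group para to it. S8-S5 forms and S5-S3 breaks. Partner A is `C[S-:8]`, which bears S8, and partner B is `COc1ccc([S:3][S:5]C)cc1`, which bears S3 and S5.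

What might the structures alone tell about the transition state and its barrier? The forecaster reasoned that the departing aryl thiolate would spread its charge into the ring. It judged that the para methoxy group would weaken that stabilization slightly. The forecaster concluded that the aryl thiolate would remain the better leaving group compared with the incoming methyl thiolate, and that the exchange should therefore run downhill. A downhill exchange should have an early transition state, the forecaster argued. At that point S8-S5 should be only partly formed, and S5-S3 should have stretched only a little from its resting length. The forecaster thought that exchange between soft sulfur centres should have an intrinsically low barrier. It reasoned that an early transition state would keep the barrier from climbing much.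

What are the lengths at the saddle point? The breaking bond comes first. The calculated path has S5-S3 at 2.12 Å at the reactant end of the path and S5-S3 at 2.36 Å at the transition state. The forecast of 2.25 Å for S5-S3 came out 0.11 Å too short, which counts as a hit.

Now the forming bond. The optimised structures have S8-S5 at 2.70 Å and S8-S5 at 2.09 Å at the product end of the path. The blind forecast of 2.60 Å for S8-S5 at the transition state came out 0.10 Å too short, which counts as a hit.

How far have the two bonds come in electronic terms? By bond order is meant the Wiberg bond order in the IAO basis, by charge the IAO charge, at B3LYP-D3(BJ)/ma-def2-SVP (with p functions on hydrogen). The saddle point carries S8-S5 with a bond order of 0.35 at the transition state and S5-S3 with a bond order of 0.61. S8-S5 has covered 33% of the way to its product bond order, and S5-S3 has covered 35% of the way to its product bond order. On average the two forming and breaking bonds stand at 34% of their change in bond order. The blind forecast that the transition state would be early holds: the transition state is early.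

Where does the negative charge sit along the way? The attacking sulfur has -0.88 e on S8 at the reactant end of the path and -0.56 e on S8 at the transition state. The leaving sulfur has -0.01 e on S3 at the reactant end of the path and -0.24 e on S3 at the transition state. The attacked sulfur has 0.00 e on S5 at the reactant end of the path and -0.02 e on S5 at the transition state. Counted over whole molecules, partner A has given up 0.37 e of charge at the transition state, and partner B has taken up 0.37 e of charge at the transition state.

Which orbitals face each other across the two partners? On one side stand the HOMO of partner A at -5.0 eV at B3LYP-D3(BJ)/ma-def2-SVP (with p functions on hydrogen) and the LUMO of partner B at -1.6 eV at B3LYP-D3(BJ)/ma-def2-SVP (with p functions on hydrogen). The gap from the HOMO of partner B to the LUMO of partner A at B3LYP-D3(BJ)/ma-def2-SVP (with p functions on hydrogen), 7.0 eV, is larger than the gap from the HOMO of partner A to the LUMO of partner B at B3LYP-D3(BJ)/ma-def2-SVP (with p functions on hydrogen), 3.5 eV.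

What does it cost to bring the partners into the shape they have at the saddle point, and what comes back from their contact? Barriers are counted from the complex of the two partners; unless something else is named they are given in electronic energy, in a conductor-like polarizable continuum model of water, at ωB97M-V/def2-TZVP//B3LYP-D3(BJ)/ma-def2-SVP (with p functions on hydrogen); the geometries were optimised in that medium too. The electronic distortion energy of partner B at B3LYP-D3(BJ)/ma-def2-SVP (with p functions on hydrogen) in a conductor-like polarizable continuum model of water, 7.1 kcal/mol, is larger than that of partner A, 0.1 kcal/mol. Against that distortion stands an electronic interaction energy of -8.4 kcal/mol between the two distorted partners at the transition state at B3LYP-D3(BJ)/ma-def2-SVP (with p functions on hydrogen) in a conductor-like polarizable continuum model of water.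

Two energies remain: that of the whole step and that of the climb. The whole step comes to a -9.6 kcal/mol reaction energy in electronic energy between the minima at the two ends of the path at ωB97M-V/def2-TZVP//B3LYP-D3(BJ)/ma-def2-SVP (with p functions on hydrogen) in a conductor-like polarizable continuum model of water.

How high is the climb? With the saddle point and the minima on both sides kept as optimised at B3LYP-D3(BJ)/ma-def2-SVP (with p functions on hydrogen), the barrier in electronic energy above the complex of the two partners in a conductor-like polarizable continuum model of water comes to 1.3 kcal/mol at B3LYP-D3(BJ)/ma-def2-SVP (with p functions on hydrogen), 2.6 kcal/mol at B3LYP-D3(BJ)/def2-TZVP, 3.4 kcal/mol at PBE0-D3(BJ)/def2-TZVP, 8.7 kcal/mol at ωB97X-D/def2-TZVP and 7.9 kcal/mol at ωB97M-V/def2-TZVP. The blind forecast of 9.0 kcal/mol for the barrier in electronic energy above the complex of the two partners at ωB97M-V/def2-TZVP//B3LYP-D3(BJ)/ma-def2-SVP (with p functions on hydrogen) in a conductor-like polarizable continuum model of water came out 1.1 kcal/mol too high, which counts as a hit.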